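`N#CC/[CH:4]=[CH:1]\[CH2:2][O:7][C:8]#[N:9]>>N#CC[C@@H:4]([CH:1]=[CH2:2])[N:9]=[C:8]=[O:7]`

`CC(C)O/[CH:4]=[CH:1]\[CH2:2][O:7][C:8]#[N:9]>>CC(C)O[C@@H:4]([CH:1]=[CH2:2])[N:9]=[C:8]=[O:7]`

Each of the two reactions drawn here, read from left to right, is a [3,3]-sigmatropic rearrangement of an allylic cyanate or thiocyanate to an isocyanate or isothiocyanate.

One group is the whole change between the two structures: C4 carries a cyanomethyl group in the cyanomethyl member and an isopropoxy group in the isopropoxy member. C4 is itself a reacting atom, so the varied group sits right on a carbon that takes on a new bond. In the cyanomethyl member a methylene carbon attaches to C4, with the cyano group beyond it; in the isopropoxy member an oxygen attaches to C4, and that oxygen bears the isopropyl group.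

Each reactant is an allylic cyanate. C4 and C1 share the double bond, C2 is the methylene end, and O7 on C2 links to C8, which is triply bonded to N9. For both members, N9-C4 forms and O7-C2 breaks. C1-C4 drops to a single bond and C2-C1 rises to a double bond. C8-O7 rises to a double bond, and N9-C8 changes from triple to double. N9, C8, O7, C2, C1 and C4 form a ring of six atoms at the transition state.

Each product is an isocyanate: C4 bears hydrogen, the varied group, N9 and a vinyl group made of C1 and C2.

No lower barrier is named where the two lie within 1.0 kcal/mol; the level and the medium stay the same throughout: B3LYP-D3(BJ)/def2-SVP, in the gas phase; the two barriers have the same kind of zero: the reactant at its lowest located minimum; the geometries come from B3LYP-D3(BJ)/def2-SVP for both kinds of energy, the harmonic frequencies from the same level; for the free energies every molecule counts as an ideal gas at 1 atm and 298.15 K. The cyanomethyl member's barrier stands at 15.6 kcal/mol and the isopropoxy member's at 9.3 kcal/mol in electronic energy; the isopropoxy member's is the lower by 6.3 kcal/mol. The barriers in free energy are 15.0 kcal/mol for the cyanomethyl member and 8.7 kcal/mol for the isopropoxy member; between the two lies a gap of 6.3 kcal/mol, the isopropoxy member being the lower. The change from electronic energy to free energy moves the cyanomethyl member's barrier by -0.6 kcal/mol and the isopropoxy member's by -0.6 kcal/mol; the gap, the isopropoxy member's barrier less the cyanomethyl member's, stays at -6.3 kcal/mol: unchanged to the tenth. For the 206 pairs counted in this class, which 148 reactions make up, 0.6 kcal/mol is the median size of a barrier's move and 0.4 kcal/mol that of a gap's; eight of ten gaps move by 1.1 kcal/mol or less; where the gap is called in electronic energy, in 141 pairs, the order holds in free energy in 125, turns in none and is too close to call in 16; the count takes in this pair too. With a further pair of the class in view, carry the gap over from electronic energy to free energy unchanged and allow 1.1 kcal/mol, which covers eight cases of ten; a barrier by itself moves by 0.6 kcal/mol in the median, more than a gap (0.4 kcal/mol) but less than twice as far; these numbers leave aside how near the harmonic treatment comes to the truth. For this pair the gap's move is 0.0 kcal/mol: within the 1.1 kcal/mol that covers eight cases of ten; and the order stands: the lower barrier is the isopropoxy member's in electronic energy and in free energy.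

How often such an estimate holds was counted on some computed cases of the class; for further cases it may hold less often.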